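`CO[C:7]1=[CH:5][CH:1]=[CH:8][C@@H:4]1[SiH3:6]>>CO[C:7]1([SiH3:6])[CH:5]=[CH:1][CH:8]=[CH:4]1`

`C[Si](C)(C)C[C:7]1=[CH:5][CH:1]=[CH:8][C@H:4]1[SiH3:6]>>C[Si](C)(C)C[C:7]1([SiH3:6])[CH:5]=[CH:1][CH:8]=[CH:4]1`

Each of the two reactions drawn here, read from left to right, is a [1,5]-sigmatropic shift of a silyl group around a cyclopentadiene ring.

The methoxy member and the (trimethylsilyl)methyl member differ in one group: where the methoxy member has a methoxy group, bound through oxygen, the (trimethylsilyl)methyl member has a (trimethylsilyl)methyl group, bound through its methylene carbon. Each reactant is a cyclopentadiene, a five-membered carbon ring with two double bonds. In both reactants the ring runs C7, C5, C1, C8, C4 and closes back to C7, with double bonds at C7-C5 and C1-C8. C4 is the saturated ring atom and bears a hydrogen and the silyl group, whose silicon is Si6. C7 bears the varied group and no hydrogen. In both reactions Si6-C7 forms and Si6-C4 breaks. C7-C5 drops to a single bond, and C5-C1 rises to a double bond. C1-C8 drops to a single bond, and C4-C8 rises to a double bond. The varied group stands on C7, an atom that gains a bond, and C7 is the ring neighbour of C4. Each product is a cyclopentadiene with C7 as its saturated ring atom, bearing the silyl group and the varied group on the same carbon.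

The kind of energy and the level stay the same throughout: electronic energy, at B3LYP-D3(BJ)/def2-SVP; for either member a barrier is the height above the reactant at its lowest located minimum; no lower barrier is named where the two lie within 1.0 kcal/mol; no structure is optimised anew in the solvent model: the geometries are the gas-phase ones. The methoxy member comes to a barrier of 20.9 kcal/mol in the gas phase, the (trimethylsilyl)methyl member to one of 14.9 kcal/mol: the two lie 6.0 kcal/mol apart, and the (trimethylsilyl)methyl member has the lower barrier. The methoxy member's barrier stands at 20.9 kcal/mol and the (trimethylsilyl)methyl member's at 14.9 kcal/mol in a conductor-like polarizable continuum model of acetonitrile: the two lie 6.0 kcal/mol apart, and the (trimethylsilyl)methyl member has the lower barrier. Between the gas phase and the conductor-like model of acetonitrile the two barriers move by 0.0 kcal/mol (the methoxy member) and 0.0 kcal/mol (the (trimethylsilyl)methyl member); the gap, the (trimethylsilyl)methyl member's barrier less the methoxy member's, stays at -6.0 kcal/mol: unchanged to the tenth. Over 132 counted pairs, made of 107 reactions of this class, the same change of medium moves a barrier by 0.1 kcal/mol in the median and a pair's gap by 0.2 kcal/mol, sizes without sign; eight of ten gaps move by 0.5 kcal/mol or less; where the gap is called in the gas phase, in 98 pairs, the order holds in the conductor-like model of acetonitrile in 95, turns in none and is too close to call in 3; this pair is one of those counted. When a further pair of the class is taken up, the estimate of the gap in the conductor-like model of acetonitrile is the gap in the gas phase, to within 0.5 kcal/mol in eight cases of ten; a barrier's own median move, 0.1 kcal/mol, does not exceed a gap's 0.2 kcal/mol; how true the continuum model is lies outside these numbers. Here the gap moves by 0.0 kcal/mol, which is within the allowance of 0.5 kcal/mol; the pair's order holds: the (trimethylsilyl)methyl member has the lower barrier in the gas phase and in the conductor-like model of acetonitrile.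

How often such an estimate holds was counted on some computed cases of the class; for further cases it may hold less often.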